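Notes to self on the halogenated lactone pair. Reading the drawing: `C[C@H:9]1[C:4](=O)[O:1][CH2:8][CH:5]=[C:7]1F` and `C[C@H:9]1[C:4](=O)[O:1][CH2:8][CH:5]=[C:7]1Cl` are six-membered rings with one double bond in the ring. C9 carries the methyl group and is bonded to the carbonyl carbon C4. C7 carries the halogen, is double-bonded to C5 and is single-bonded to C9. The fluoro and chloro members differ in the group on C7 and in nothing else.

The fluoro reaction in full is `C[C@H:9]1[C:4](=O)[O:1][CH2:8][CH:5]=[C:7]1F>>C/[CH:9]=[C:7](\F)[CH:5]=[CH2:8].O=[C:4]=[O:1]`. C9-C4 and C8-O1 break, and carbon dioxide leaves. C9-C7 rises to a double bond, C5-C8 rises to a double bond, C4-O1 rises to a double bond and C7-C5 drops to a single bond. The halogen therefore sits on an atom with two changing bonds and no breaking bond.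

For later, bond orders are Wiberg bond orders in the IAO basis and charges are IAO charges, at B3LYP-D3(BJ)/def2-SVP.

The forecaster reasoned that C8-O1 would break ahead of C9-C4. That order would leave partial positive charge across C8, C5 and C7. Chlorine should donate its lone pair into such a centre with a smaller inductive penalty. The forecaster thought that fluorine would destabilise that charge as a strong withdrawer. It also expected fluorine to bind the alkene carbon more tightly in the reactant. The forecaster concluded that the chloro member would have the lower barrier and guessed a figure for the gap.

Energies next. What follows is electronic energy at ωB97M-V/def2-TZVP on geometries from B3LYP-D3(BJ)/def2-SVP in the gas phase wherever nothing else is named, with each barrier counted from the reactant at its lowest located minimum. The blind forecast that the chloro member would have the lower barrier does not hold: the barrier in electronic energy above the reactant at its lowest located minimum at ωB97M-V/def2-TZVP//B3LYP-D3(BJ)/def2-SVP in the gas phase for the chloro member, 43.3 kcal/mol, is higher than that for the fluoro member, 40.8 kcal/mol. Going from the fluoro member to the chloro member, the barrier in electronic energy above the reactant at its lowest located minimum at ωB97M-V/def2-TZVP//B3LYP-D3(BJ)/def2-SVP in the gas phase of the chloro member lies 2.5 kcal/mol above that of the fluoro member. Then the size of that gap. The blind forecast of 1.2 kcal/mol for the gap by which the chloro member would lie below the other, both barriers taken in electronic energy above the reactant at its lowest located minimum at ωB97M-V/def2-TZVP//B3LYP-D3(BJ)/def2-SVP in the gas phase, came out 3.7 kcal/mol too large.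

Now each member's transition state. The C9 end of C9-C4 is the one bonded to C7. The next question is how the two breaking bonds stand. At the transition state of the fluoro member, C8-O1 is further along than C9-C4. At the transition state of the chloro member, C9-C4 is less advanced than C8-O1. As for the place on the path, the transition state is central in both members.

Of the reacting atoms, C9 is a neighbour of C7. The charge on C9 at the transition state of the fluoro member, -0.20 e, is more negative than that at the transition state of the chloro member, -0.17 e. For the other measures of the saddle point, the two members are about the same in the mean share of their change in bond order that the two breaking bonds have made, the charge on C8, the charge on O1, the charge on C4 and the synchronicity, all at the transition state.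

The step ends in a halogenated diene plus carbon dioxide, and the reaction energy in electronic energy between the separate, relaxed molecules of the two sides at ωB97M-V/def2-TZVP//B3LYP-D3(BJ)/def2-SVP in the gas phase for the fluoro member, -1.4 kcal/mol, and that for the chloro member, -0.8 kcal/mol, are about the same.

Finally, a look at the method used for the geometries, where the barrier in electronic energy above the reactant at its lowest located minimum at B3LYP-D3(BJ)/def2-SVP in the gas phase for the fluoro member, 35.6 kcal/mol, is lower than that for the chloro member, 37.4 kcal/mol.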